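A: Start with what is drawn: `C[N+:3](=[CH2:4])[CH-:2][C:9]1=[C:5]([CH3:1])CCCC1>>C[N:3]([CH3:4])/[CH:2]=[C:9]1/CCCC[C:5]1=[CH2:1]`. N3 carries a methyl group, the methylene end C4 and the carbon C2, and C2 stands on the ring carbon C9. C9 and C5 share the double bond of a six-membered ring, and C5 carries the methyl group C1, which holds H1. N3 bears a formal plus charge and C2 a formal minus charge.

B: And the right-hand side? Which bonds must change to get there?

A: The product carries neither formal charge. H1-C1 breaks and H1-C4 forms, in the same step, so C4 is now a methyl group on N3. Along the chain C1, C5, C9, C2, N3, C4 the drawing then changes throughout: N3-C4 drops to a single bond, C9-C2 rises to a double bond, C5-C9 drops to a single bond, and C1-C5 rises to a double bond.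

The step drawn here, read from left to right, is a [1,6] shift of hydrogen from a methyl group, cis to the dipole on the far carbon of the vinyl group, to the methylene end of a vinyl azomethine ylide, giving an N-methyl-1-aminodiene.

B: Where was the geometry found, and what is open?

A: The saddle point and the minima on both sides were optimised at B3LYP-D3(BJ)/def2-SVP. Every other level here is a single point on those geometries. The open questions are how high the barrier is at each level and how far each one stands from the geometry's own level. The setting, unless another is named: electronic energy, B3LYP-D3(BJ)/def2-SVP, the gas phase, with a barrier measured from the reactant at its lowest located minimum.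

B: So how high is the barrier for moving H1 across?

A: The calculation finds a 7.6 kcal/mol barrier at B3LYP-D3(BJ)/def2-SVP in the gas phase, in electronic energy, above the reactant at its lowest located minimum.

B: What does M06-2X/6-31G(d) give on the same structures?

A: That single point comes to a 9.3 kcal/mol barrier at M06-2X/6-31G(d)//B3LYP-D3(BJ)/def2-SVP in the gas phase, in electronic energy, above the reactant at its lowest located minimum.

B: And PBE0-D3(BJ)/def2-SVP?

A: There the step has a 6.3 kcal/mol barrier at PBE0-D3(BJ)/def2-SVP//B3LYP-D3(BJ)/def2-SVP in the gas phase, in electronic energy, above the reactant at its lowest located minimum.

B: Now the two ends of the step. What separates reactant and product?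

A: The step as drawn carries a reaction energy of -21.2 kcal/mol at B3LYP-D3(BJ)/def2-SVP in the gas phase, in electronic energy, between the reactant and the product, each at its lowest located minimum. Beside it stands a reaction energy of -24.6 kcal/mol at M06-2X/6-31G(d)//B3LYP-D3(BJ)/def2-SVP in the gas phase, in electronic energy, between the reactant and the product, each at its lowest located minimum. The third value is a reaction energy of -21.0 kcal/mol at PBE0-D3(BJ)/def2-SVP//B3LYP-D3(BJ)/def2-SVP in the gas phase, in electronic energy, between the reactant and the product, each at its lowest located minimum.

B: Back to the barriers, in the same order of levels. In which direction does each single point lie from the geometry's own level, and by how much?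

A: Taking the first, with B3LYP-D3(BJ)/def2-SVP as the reference, M06-2X/6-31G(d)//B3LYP-D3(BJ)/def2-SVP gives a barrier, counted from the reactant at its lowest located minimum, that is 1.7 kcal/mol higher, in electronic energy in the gas phase. Taking the second, with B3LYP-D3(BJ)/def2-SVP as the reference, PBE0-D3(BJ)/def2-SVP//B3LYP-D3(BJ)/def2-SVP gives a barrier, counted from the reactant at its lowest located minimum, that is 1.3 kcal/mol lower, in electronic energy in the gas phase.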